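`N#CC[N:8]=[N+:1]=[N-:3].C[C:6]#[CH:7]`

Start with the bonds. N8-C7 forms. N3-C6 forms. Those are the two new bonds, and nothing is marked as breaking. I take the azide `N#CCN=[N+]=[N-]`, with labels `N#CC[N:8]=[N+:1]=[N-:3]`. N8 carries the cyanomethyl group, N1 is the middle nitrogen with the formal positive charge, N3 is the terminal nitrogen with the formal negative charge. I take the alkyne `C#CC`, with labels `C[C:6]#[CH:7]`. C6 bears the methyl group, C7 bears the hydrogen.

Now I join them. The substituted nitrogen N8 goes to the unsubstituted carbon C7. The terminal nitrogen N3 goes to the methyl-bearing carbon C6. N8, N1 and N3 are already a chain, C6 and C7 are already bonded, so a ring closes. The product is `C[c:6]1[cH:7][n:8](CC#N)[n:1][n:3]1`, a five-membered ring as drawn, with the methyl group on C6 and the cyanomethyl group still on N8. The whole step is `N#CC[N:8]=[N+:1]=[N-:3].C[C:6]#[CH:7]>>C[c:6]1[n:3][n:1][n:8](CC#N)[cH:7]1`.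

I need an energy now, and I fix the convention once: what follows is electronic energy at B3LYP-D3(BJ)/def2-SVP in the gas phase wherever nothing else is named, with each barrier counted from the separated molecules. The saddle point and the minima on both sides were optimised at that level, and every other level is a single point on those structures.

How high is the barrier there? The optimised structures yield a barrier of 14.1 kcal/mol in electronic energy above the separated molecules at B3LYP-D3(BJ)/def2-SVP in the gas phase.

What do the other levels make of the same structures? I go through them one by one. To begin, the calculation finds a barrier of 20.0 kcal/mol in electronic energy above the separated molecules at M06-2X/6-311+G(d,p)//B3LYP-D3(BJ)/def2-SVP in the gas phase. With the other basis set I get a barrier of 22.5 kcal/mol in electronic energy above the separated molecules at M06-2X/def2-TZVP//B3LYP-D3(BJ)/def2-SVP in the gas phase. Then comes a barrier of 21.9 kcal/mol in electronic energy above the separated molecules at ωB97X-D/def2-TZVP//B3LYP-D3(BJ)/def2-SVP in the gas phase.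

Next the reaction energies, same order. At the geometry's own level the ring closure has a reaction energy of -73.3 kcal/mol in electronic energy between the separate, relaxed molecules of the two sides at B3LYP-D3(BJ)/def2-SVP in the gas phase. Then I read a reaction energy of -72.3 kcal/mol in electronic energy between the separate, relaxed molecules of the two sides at M06-2X/6-311+G(d,p)//B3LYP-D3(BJ)/def2-SVP in the gas phase. After that stands a reaction energy of -69.6 kcal/mol in electronic energy between the separate, relaxed molecules of the two sides at M06-2X/def2-TZVP//B3LYP-D3(BJ)/def2-SVP in the gas phase. The series closes with a reaction energy of -72.1 kcal/mol in electronic energy between the separate, relaxed molecules of the two sides at ωB97X-D/def2-TZVP//B3LYP-D3(BJ)/def2-SVP in the gas phase.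

How far does each barrier stand from that of the geometry's own level? I keep the order. Going from B3LYP-D3(BJ)/def2-SVP to M06-2X/6-311+G(d,p)//B3LYP-D3(BJ)/def2-SVP, in electronic energy in the gas phase, raises the barrier, counted from the separated molecules, by 5.8 kcal/mol. Going from B3LYP-D3(BJ)/def2-SVP to M06-2X/def2-TZVP//B3LYP-D3(BJ)/def2-SVP, in electronic energy in the gas phase, raises the barrier, counted from the separated molecules, by 8.4 kcal/mol. Going from B3LYP-D3(BJ)/def2-SVP to ωB97X-D/def2-TZVP//B3LYP-D3(BJ)/def2-SVP, in electronic energy in the gas phase, raises the barrier, counted from the separated molecules, by 7.8 kcal/mol.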